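`C[C:6]1=[CH:7][C@H:8]2[C:2](=O)[O:11][C@@H:9]1[CH:5]=[C:10]2C(F)(F)F>>C[c:6]1[cH:7][cH:8][c:10](C(F)(F)F)[cH:5][cH:9]1.O=[C:2]=[O:11]`

`CC(C)(C)[C:10]1=[CH:5][C@H:9]2[C:6](C)=[CH:7][C@@H:8]1[C:2](=O)[O:11]2>>CC(C)(C)[c:10]1[cH:8][cH:7][c:6](C)[cH:9][cH:5]1.O=[C:2]=[O:11]`

The two reactions drawn here belong to one class: read from left to right, each is a retro-Diels-Alder loss of carbon dioxide from the bicyclic adduct of a 2-pyrone and an alkyne.

The trifluoromethyl member and the tert-butyl member share one cage: a six-membered carbon ring spanned by an ester bridge. In each molecule C8 and C9 are the bridgehead carbons, and three bridges join them. One runs through C7 and C6, with a double bond between those two, and a methyl group sits on C6. Another runs through C10 and C5, again with a double bond between them. The third is the ester bridge, where the carbonyl carbon C2 is bonded to C8 and the ring oxygen O11 is bonded to C9. Two bonds break, C8-C2 and C9-O11, and no new bond forms between atoms that were apart. O11-C2 rises to a double bond, and the bridge leaves as carbon dioxide. The one change between the members is the group on C10: trifluoromethyl in one, tert-butyl in the other. C10 keeps all its bonds to its neighbours, and it stands right next to C8, a bridgehead that loses a bond. The carbon ring ends up as a benzene ring, with the methyl group and the varied group opposite each other.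

At 1.0 kcal/mol or less a gap counts as too close to call; every barrier below is an electronic energy in the gas phase; the two barriers have the same kind of zero: the reactant at its lowest located minimum; no structure is optimised anew for either level: the geometries are those of B3LYP-D3(BJ)/def2-SVP.

At B3LYP-D3(BJ)/def2-SVP the barrier is 16.1 kcal/mol for the trifluoromethyl member and 14.7 kcal/mol for the tert-butyl member; between the two lies a gap of 1.4 kcal/mol, the tert-butyl member being the lower.

At B3LYP-D3(BJ)/def2-TZVP one finds a barrier of 14.5 kcal/mol for the trifluoromethyl member and of 13.1 kcal/mol for the tert-butyl member: the tert-butyl member has the lower barrier, by 1.4 kcal/mol.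

The barriers move by -1.6 kcal/mol for the trifluoromethyl member and by -1.6 kcal/mol for the tert-butyl member between B3LYP-D3(BJ)/def2-SVP and B3LYP-D3(BJ)/def2-TZVP; the gap, the tert-butyl member's barrier less the trifluoromethyl member's, stays at -1.4 kcal/mol: unchanged to the tenth.

With 329 pairs of 247 reactions of this class counted, the sizes of the moves have these medians: 1.6 kcal/mol for a barrier, 0.2 kcal/mol for a gap; for eight of ten gaps the move is 0.3 kcal/mol or less; of the 129 pairs whose gap is called at B3LYP-D3(BJ)/def2-SVP, the order at B3LYP-D3(BJ)/def2-TZVP is the same in 111, the reverse in none and too close to call in 18; the class's count takes in this pair too.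

If a further pair of this class is in question, take the gap at B3LYP-D3(BJ)/def2-SVP as the estimate of the gap at B3LYP-D3(BJ)/def2-TZVP, usually to within 0.3 kcal/mol; against a gap's 0.2 kcal/mol, a barrier's own median move is 1.6 kcal/mol: twice as much or more; these numbers leave aside how near either level comes to the truth.

The gap of this pair moves by 0.0 kcal/mol, which lies within the 0.3 kcal/mol that covers eight cases of ten; and the order stands: the lower barrier is the tert-butyl member's at B3LYP-D3(BJ)/def2-SVP and at B3LYP-D3(BJ)/def2-TZVP.

How often such an estimate holds was counted on some computed cases of the class; for further cases it may hold less often.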